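`C[C:8](C)OCc1c(ncs1)-c1ccc(Cl)cc1.[CH2:7]=[CH:3]C(=O)OC`

A: How far apart are C8 and C7 at the saddle point, and how high is the barrier to getting there? Here is the step: `C[C:8](C)OCc1c(ncs1)-c1ccc(Cl)cc1.[CH2:7]=[CH:3]C(=O)OC>>s1c(c(-c2ccc(cc2)Cl)nc1)CO[C:8]([CH2:7][CH:3]C(OC)=O)(C)C`.

B: Take the left side first. What sits on C8?

A: C8 is the radical carbon of the substrate. It bears two methyl groups and an ether oxygen. That oxygen is joined through a methylene group to a thiazole ring, and the ring carries a chlorophenyl group.

B: And the methyl acrylate?

A: Its double bond joins C3 and C7. C3 carries the ester group, and C7 is the methylene end.

B: Which bonds change?

A: One bond forms, C8-C7. C7-C3 turns into a single bond. In the product, C3 is the radical centre, next to the ester group.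

As drawn, the step is an addition of a carbon radical to an alkene that bears an acceptor group.

B: How long is the forming bond at the saddle point, and how much has C7-C3 stretched there?

A: The computation shows C8-C7 of length 2.32 Å in the transition structure, with a C7-C3 length of 1.35 Å in the transition state.

B: And on either side of that picture?

A: The alkene bond shows C7-C3 at 1.32 Å at the reactant end and a C7-C3 distance of 1.48 Å at the path's product end. The new bond comes to a C8-C7 distance of 1.55 Å in the path's last minimum.

B: Now the energies. How high does the barrier lie, and where does the step finish?

A: Barriers start from the two partners' complex, as gas-phase electronic energy. The neural network potential OrbMol v2 supplied both energies and geometries. The barrier comes out as a barrier of 1.7 kcal/mol. For the whole step, the computation returns a reaction energy of -24.0 kcal/mol between the path's two minima. The barrier starts from a single conformer and arrangement of the partners, and a lower one may exist. The potential approximates ωB97M-V in def2-TZVPD.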